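Start with one step, and with the groups that sit on its reacting atoms as drawn: `C/[C:2]([CH:9]=O)=[C:3](\O)[C:7]#N>>C[C:2]#[C:3]O.N#[C:7][CH:9]=O`. Its class: steps of two public data sets, computed anew, in which bonds between the same elements form, break and change their order in the same pattern. What do you see on the left? You see a single open-chain molecule, an enol, built around the double bond between C2 and C3. C2 carries a methyl group and a formyl group, whose carbon is C9. C3 carries a hydroxyl group and a cyano group, whose carbon is C7. Which group stands where across that double bond? As drawn, the methyl and hydroxyl groups stand on one side, and the formyl and cyano groups stand on the other.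

Which atoms react, then? You can name four carbons: C2, C3, C7 and C9. Every bond that changes joins carbon to carbon. The carbon-oxygen bonds, the carbon-nitrogen triple bond and the methyl group stay as drawn on both sides of the arrow.

What has to happen to reach the right-hand side? Read the bonds off one by one. C2-C9 breaks, and the formyl group leaves C2. C3-C7 breaks in the same step, and the cyano group leaves C3. C9-C7 forms, joining the formyl carbon to the cyano carbon. C3-C2 rises to a triple bond. At the transition state the reacting atoms form a ring of four atoms, running from C2 through C3 and C7 to C9 and back to C2.

What comes out? Two molecules leave: `C[C:2]#[C:3]O`, a hydroxy alkyne with its new triple bond between C2 and C3, and `N#[C:7][CH:9]=O`, formyl cyanide, with its new bond between C9 and C7.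

The geometries come from B3LYP-D3(BJ)/def2-SVP; the barriers, electronic energies in the gas phase, count from the minimum at the reactant end of the path. At B3LYP/def2-SVP this step's barrier is 95.9 kcal/mol, at B3LYP-D3(BJ)/def2-SVP 96.0 kcal/mol: a move by +0.1 kcal/mol. For that change the class's median is -0.1 kcal/mol over 64 steps computed alike; eight of ten lie between -0.8 kcal/mol and +0.5 kcal/mol; this step lies inside that span. The class's median move, -0.1 kcal/mol, is small: what counts on a next step of this class computed alike is the allowance: the barrier at B3LYP/def2-SVP with the median added came within 0.7 kcal/mol of the barrier at B3LYP-D3(BJ)/def2-SVP in eight of ten or more of these steps. For this step the sum is 95.8 kcal/mol and the barrier at B3LYP-D3(BJ)/def2-SVP 96.0 kcal/mol: 0.2 kcal/mol apart, within the allowance; with nothing added the two barriers lie 0.1 kcal/mol apart; this step is itself among the 64 steps counted.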